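Let us put the two structures on the board, `C/[CH:7]=[N+:6](\[C:9]#N)[CH2-:8]` on the left and `C/[CH:7]=[N:6]/[CH2:8][C:9]#N` on the right, and begin where the forecaster began. The forecaster thought of a shift of the cyano group from nitrogen to the neighbouring carbon. As drawn, C8 carries the formal negative charge, N6 the formal positive one, and the cyano carbon C9 sits on N6. In the product both formal charges are gone and C9 sits on C8. So C8-C9 forms and N6-C9 breaks, and we have three atoms to watch.

How high would the climb be? The forecaster reasoned that a cyano group should migrate readily, because the migrating fragment could carry some negative charge during the shift. It reasoned that the cyano carbon could accept the new bond while the old one was still partly intact. The forecaster argued that the three atoms are already neighbours, so that the shift would ask for only a small reorganisation. Against that, it thought that the cyclic arrangement of three atoms would cost energy, and that the carbanion would have to leave its conjugation with the iminium part. The forecaster concluded that the barrier should be of middling height.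

Where would the saddle point lie? The forecaster expected a strong release of energy, because both charges would be cancelled and a sturdier bond would replace a fragile one. It inferred that the transition state should look like the reactant. The old bond was expected to be only somewhat stretched, and the new bond was expected to be still long.

Now we turn to the calculation, geometry to begin with. The optimised saddle point has C8-C9 measuring 1.79 Å at the transition state, on the way to C8-C9 measuring 1.48 Å at the product end of the path. On this distance, the blind forecast of 2.05 Å for C8-C9 at the transition state came out 0.26 Å too long. The bond that has to go starts as N6-C9 measuring 1.38 Å at the reactant end of the path, and the saddle point shows N6-C9 measuring 1.41 Å at the transition state. The forecast of 1.60 Å for N6-C9 came out 0.19 Å too long.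

Next we want the energy, and we need a convention for it: unless something else is named, an energy here is an electronic energy at ωB97M-V/def2-TZVP on geometries from B3LYP-D3(BJ)/def2-SVP in the gas phase, and a barrier is counted from the minimum at the reactant end of the path. For the shift of the cyano group we find a barrier in electronic energy above the minimum at the reactant end of the path at ωB97M-V/def2-TZVP//B3LYP-D3(BJ)/def2-SVP in the gas phase that comes to 24.5 kcal/mol. For that height, the blind forecast of 20.0 kcal/mol for the barrier in electronic energy above the minimum at the reactant end of the path at ωB97M-V/def2-TZVP//B3LYP-D3(BJ)/def2-SVP in the gas phase came out 4.5 kcal/mol too low. The other end of the path comes with a reaction energy in electronic energy between the minima at the two ends of the path at ωB97M-V/def2-TZVP//B3LYP-D3(BJ)/def2-SVP in the gas phase that comes to -61.7 kcal/mol.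

What remains is how far along the saddle point stands. A word on the measures we use: the bond orders are of Wiberg's kind, in the IAO basis and the charges are IAO charges, at B3LYP-D3(BJ)/def2-SVP. In these terms C8-C9 has made 47% of its change in bond order at the transition state, while N6-C9 has made 16% of its change in bond order. Over the pair, the two forming and breaking bonds have made 31% of their change in bond order on average. As to its place on the path, the blind forecast that the transition state would be early holds: this is an early transition state.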